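`N[C:7](C[CH:1]([OH:6])[CH3:9])=[O:4]`

Which of the bonds C9-C7, O4-H6, C1-C9 and O6-H6 are made and which are broken in the step `N[C:7](C[CH:1]([OH:6])[CH3:9])=[O:4]>>N[C:7](C[CH:1]=[O:6])([OH:4])[CH3:9]`, and what barrier does that step have? A carbon-carbon bond forms, a hydrogen-oxygen bond forms, a carbon-carbon bond breaks, a hydrogen-oxygen bond breaks, a carbon-oxygen single bond becomes a double bond and a carbon-oxygen double bond becomes a single bond: this step and the other members of its class, steps that start from one molecule, taken from two public data sets and computed anew, share this pattern of bonds. The class takes in which changing bonds share an atom and leaves out all else in a structure; in size the members go up to 10 non-hydrogen atoms. The reactant is a hydroxy amide. C7 is the amide carbon: it bears the amino group, the double bond to O4 and a methylene group. That methylene group is the single carbon between C7 and C1, with O4 on one of these two carbons and O6 on the other. C1 is a secondary alcohol carbon: it bears one hydrogen, the methylene group, the hydroxyl oxygen O6 and the methyl carbon C9. H6 is the hydroxyl hydrogen on O6. In this step C1-C9 breaks and O6-H6 breaks, while C9-C7 forms and O4-H6 forms. C1-O6 rises to a double bond, and C7-O4 drops to a single bond. At the transition state the reacting atoms form a ring of six atoms, in the order C1, C9, C7, O4, H6, O6. The product is new at both ends of the chain: C1 is an aldehyde carbon, and C7 bears the amino group, a hydroxyl group and the methyl group. Geometries from B3LYP-D3(BJ)/def2-SVP; on them electronic energies in the gas phase, barriers from the minimum at the reactant end of the path. The barrier of this step: 76.1 kcal/mol at B3LYP/def2-SVP; 74.5 kcal/mol at B3LYP-D3(BJ)/def2-SVP; the move, -1.6 kcal/mol. Eight of ten of the 178 steps of its class computed alike show a move between -1.9 kcal/mol and 0.0 kcal/mol, with a median of -0.9 kcal/mol: this step lies inside that span. Between B3LYP/def2-SVP and B3LYP-D3(BJ)/def2-SVP the class moves by -0.9 kcal/mol in the median, less than the scatter around it: what counts on a next step of this class computed alike is the allowance, 1.0 kcal/mol around the barrier at B3LYP/def2-SVP with the median added: it held in eight of ten or more of these steps. This step's own barriers, 76.1 kcal/mol at B3LYP/def2-SVP and 74.5 kcal/mol at B3LYP-D3(BJ)/def2-SVP, differ by 1.6 kcal/mol; adding the median gives 75.2 kcal/mol and leaves 0.7 kcal/mol: within the allowance. This step belongs to the 178 steps counted.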